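What does "the barrier" mean for the step `c1cncc([C:6]#[CH:7])c1.C[S:4][OH:5]>>C[S@:4]([C:6](c1cccnc1)=[CH2:7])=[O:5]`?

Two bonds have to be made and one broken: C7-H5 forms, C6-S4 forms, and O5-H5 breaks. Read from the drawing, H5 starts on O5 of the sulfenic acid and ends on C7, the terminal alkyne carbon. S4 ends on C6, the carbon that bears the pyridine ring, and it keeps both its methyl group and O5. In the product, C6 and C7 are joined by a double bond, as are S4 and O5, and C7 carries two hydrogens. The pyridine ring and the methyl group pass through the step unchanged as drawn.

As drawn, from left to right, this step is a syn addition of a sulfenic acid to an alkyne over five centres, giving the vinyl sulfoxide.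

Two matters are open. How high does the saddle point of this step lie, and counted from where? Is that height a single number, or does it move when the level of theory changes on the same structures?

A height needs a convention before it can be stated. Here the level is ωB97M-V/def2-TZVP//B3LYP-D3(BJ)/def2-SVP in the gas phase, energies are told in electronic energy and a barrier is measured from the separated molecules, save where something else is named. For this saddle point the calculation finds a 12.4 kcal/mol barrier at ωB97M-V/def2-TZVP//B3LYP-D3(BJ)/def2-SVP in the gas phase, in electronic energy, above the separated molecules.

Now the structures stay fixed and only the energy method changes. On the geometries optimised at B3LYP-D3(BJ)/def2-SVP, the saddle point's and those of the minima on both sides, the barrier in electronic energy above the separated molecules in the gas phase comes to 6.2 kcal/mol at B3LYP-D3(BJ)/def2-SVP, 12.4 kcal/mol at M06-2X/6-31G(d), 4.6 kcal/mol at PBE0-D3(BJ)/def2-TZVP and 12.4 kcal/mol at ωB97M-V/def2-TZVP. Two of these levels can then be read against the level that produced the geometries. Set against B3LYP-D3(BJ)/def2-SVP, M06-2X/6-31G(d)//B3LYP-D3(BJ)/def2-SVP raises the barrier, counted from the separated molecules, by 6.2 kcal/mol; both barriers are in electronic energy in the gas phase. Set against B3LYP-D3(BJ)/def2-SVP, PBE0-D3(BJ)/def2-TZVP//B3LYP-D3(BJ)/def2-SVP lowers the barrier, counted from the separated molecules, by 1.6 kcal/mol; both barriers are in electronic energy in the gas phase.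

Where does the step lead? The path shows a -17.5 kcal/mol reaction energy at B3LYP-D3(BJ)/def2-SVP in the gas phase, in electronic energy, between the minima at the two ends of the path. The step has a -24.5 kcal/mol reaction energy at ωB97M-V/def2-TZVP//B3LYP-D3(BJ)/def2-SVP in the gas phase, in electronic energy, between the minima at the two ends of the path.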